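Start with the two drawings. The furan `Brc1ccoc1` meets the nitroalkene `C/C=C/[N+](=O)[O-]`, and the labelled equation is `Br[c:8]1[cH:4][cH:6]o[cH:3]1.C/[CH:5]=[CH:1]/[N+](=O)[O-]>>C[C@@H:5]1[C@H:3]2O[C@H:6]([CH:4]=[C:8]2Br)[C@H:1]1[N+](=O)[O-]`. The ring carbons next to the oxygen, C3 and C6, are the ends of the furan that react. C6-C1 forms at the alkene carbon that bears the nitro group, and C3-C5 forms at the alkene carbon that bears the methyl group. The reacting atoms form a ring of six atoms at the transition state, and both members are exo. The second member has `N#C[c:8]1[cH:4][cH:6]o[cH:3]1` as its furan, with a cyano group where the bromine stood. That group sits on C8. C8 gets no new bond itself, but it is joined directly to C3.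

The forecaster reasoned that the nitro group would leave the alkene short of electrons and that the furan would have to push density toward it, above all from C3 toward C5. It reasoned that a cyano group on C8 would pull density out of C3. Bromine was thought to pull more weakly and to give some density back from its lone pairs. The forecaster expected the bromo member to have the lower barrier, by a small margin.

On the convention for the energies, what follows is electronic energy at ωB97M-V/def2-TZVP on geometries from B3LYP-D3(BJ)/def2-SVP in the gas phase wherever nothing else is named, with each barrier counted from the separated molecules. As to which member comes first, the blind forecast that the bromo member would have the lower barrier holds: the barrier in electronic energy above the separated molecules at ωB97M-V/def2-TZVP//B3LYP-D3(BJ)/def2-SVP in the gas phase for the bromo member, 19.1 kcal/mol, is lower than that for the cyano member, 21.2 kcal/mol. The blind forecast of 2.0 kcal/mol for the gap by which the bromo member would lie below the other, both barriers taken in electronic energy above the separated molecules at ωB97M-V/def2-TZVP//B3LYP-D3(BJ)/def2-SVP in the gas phase, came out 0.1 kcal/mol too small, which counts as a hit. Put from one member to the other, the barrier in electronic energy above the separated molecules at ωB97M-V/def2-TZVP//B3LYP-D3(BJ)/def2-SVP in the gas phase of the cyano member lies 2.1 kcal/mol above that of the bromo member.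

Now the two transition states; the bond orders are of Wiberg's kind, in the IAO basis, at B3LYP-D3(BJ)/def2-SVP. C3-C5 is the bond next to the changed group. In the optimised structures C3-C5 is further along than C6-C1 at the transition state of the bromo member, and C3-C5 is further along than C6-C1 at the transition state of the cyano member. On its place along the path, the transition state is central in both members. Set side by side, the two members are about the same in the mean share of their change in bond order that the two forming bonds have made, the share of its change in bond order that C6-C1 has made, the share of its change in bond order that C3-C5 has made and the synchronicity, all at the transition state. Where the step ends is the next point: the reaction energy in electronic energy between the separate, relaxed molecules of the two sides at ωB97M-V/def2-TZVP//B3LYP-D3(BJ)/def2-SVP in the gas phase for the cyano member, -13.3 kcal/mol, is higher than that for the bromo member, -16.2 kcal/mol. At the level of the geometries themselves, the barrier in electronic energy above the separated molecules at B3LYP-D3(BJ)/def2-SVP in the gas phase for the cyano member, 17.1 kcal/mol, is higher than that for the bromo member, 15.3 kcal/mol.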